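I read `O1[C@H](C)Cc2c1ccc(-c1cc(c[c:8]c1OC[CH:7]=[CH2:4])CCC)c2>>C(CC)c1cc(-c2cc3C[C@H](Oc3cc2)C)c2OC[CH:7][CH2:4][c:8]2c1` and list the bond changes. No bond breaks as drawn. C4-C8 forms. C4-C7 drops to a single bond. In kind, the step is an attack of an aryl radical on an allyl group that closes a six-membered ring.

Now the surroundings of the reacting atoms. C8 is a carbon of the propyl-bearing benzene ring, and it carries the unpaired electron. Its neighbour in the ring holds the oxygen. That oxygen bears a methylene group, which is joined to C7. C7 is the inner alkene carbon. C4 is the terminal methylene carbon. So the tether from C8 to C4 runs through the ring neighbour, the oxygen, the methylene group and C7. The propyl group stands para to the oxygen. The other ring neighbour of the oxygen-bearing carbon holds the bicyclic aryl substituent with its stereocentre. In the product, the unpaired electron sits on C7.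

My questions are clear. How close do C4 and C8 come at the transition state? Does C4-C7 stay near its double-bond length there? How high is the barrier? What energy separates the two sides?

I take the lengths now. The double bond is my reference, with C4-C7 measuring 1.32 Å at the reactant end of the path. The forming pair shows a C4-C8 distance of 2.32 Å in the transition state, next to C4-C7 measuring 1.34 Å in the transition state. The other reference comes with C4-C8 measuring 1.51 Å at the product end and C4-C7 measuring 1.48 Å in the path's last minimum.

Now the energies. For these, the measure is gas-phase free energy (1 atm, 298 K, low modes treated after Grimme), from the minimum on the reactant side. The geometries and energies are those of OrbMol v2, which is a neural network potential. The calculation yields a barrier of 8.1 kcal/mol. One question remains, the balance of the whole step. This step carries a -36.4 kcal/mol reaction energy, between the two end minima. The path was followed from a single starting conformer. The potential was fitted to ωB97M-V/def2-TZVPD.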